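`CCC[C:1]([C-:8](C(F)(F)F)[N+:2](C)=[CH2:4])=[O:5]>>CCC[C:1]1=[C:8](C(F)(F)F)[N:2](C)[CH2:4][O:5]1`

`COC(OC)[C:1]([C-:8](C(F)(F)F)[N+:2](C)=[CH2:4])=[O:5]>>COC(OC)[C:1]1=[C:8](C(F)(F)F)[N:2](C)[CH2:4][O:5]1`

One class holds both reactions shown: taken from left to right as drawn, either one is a ring closure of an acyl azomethine ylide to a 4-oxazoline.

The single change between the two structures is the group on C1: a propyl group in the propyl member, a dimethoxymethyl group in the dimethoxymethyl member. On the left-hand side of each reaction stands an open-chain acyl azomethine ylide. C8 carries the formal negative charge and the trifluoromethyl group, and it is bonded to the carbonyl carbon C1 and to N2. N2 carries the formal positive charge and a methyl group, and it is double-bonded to the methylene carbon C4. On the right-hand side stands a neutral five-membered ring of O5, C1, C8, N2 and C4. One new bond appears between the two sides: C4-O5 forms and closes the ring. C1-O5 drops to a single bond, N2-C4 drops to a single bond, and C8-C1 rises to a double bond. Both formal charges are gone on the right-hand side. No pair of atoms bonded on the left-hand side is parted on the right-hand side. The varied group sits directly on C1, an atom whose bonds change: on the carbonyl carbon on the left-hand side, on the ring carbon between O5 and C8 on the right-hand side. In both members a carbon atom of the group is bonded to C1. In the dimethoxymethyl member that carbon bears two methoxy groups and a hydrogen; in the propyl member it begins an unbranched chain of three carbons.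

One definition serves both members: right-hand side less left-hand side, taken between the reactant and the product, each at its lowest located minimum; the four reaction energies are computed at B3LYP-D3(BJ)/def2-SVP for the gas phase; which member has the lower, that is the more negative, reaction energy is said only for differences above 1.0 kcal/mol; the structures of reactants and products were optimised once, at B3LYP-D3(BJ)/def2-SVP, and their harmonic frequencies come from that level too; free energy is meant at 298.15 K, with each molecule as an ideal gas at 1 atm.

In electronic energy the propyl member shows a reaction energy of -11.6 kcal/mol, the dimethoxymethyl member one of -7.4 kcal/mol: a difference of 4.2 kcal/mol, and the propyl member lies lower.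

The propyl member has a reaction energy of -10.3 kcal/mol in free energy, the dimethoxymethyl member one of -7.5 kcal/mol: a difference of 2.8 kcal/mol, and the propyl member lies lower.

The difference, the dimethoxymethyl member's reaction energy less the propyl member's, is itself a reaction energy: that of a formal exchange, the dimethoxymethyl member's reaction run forwards and the propyl member's run backwards.

On going from electronic energy to free energy the reaction energy of the propyl member shifts by +1.3 kcal/mol, the one of the dimethoxymethyl member by -0.1 kcal/mol; that takes the difference from +4.2 kcal/mol to +2.8 kcal/mol: a change of 1.4 kcal/mol.

For 30 counted pairs from 33 reactions of the class, 0.2 kcal/mol is the median size of a difference's change, 1.3 kcal/mol that of a reaction energy's shift; in eight pairs out of ten the change is 0.6 kcal/mol or less; a lower member can be named in electronic energy in 23 pairs: in free energy the same member is lower in 22, the other in none, and the call is too close in 1; this pair is one of the pairs counted for the class.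

On a further pair from this class, estimate the difference in free energy by the one in electronic energy; eight times out of ten the two lie within 0.6 kcal/mol; the ranking is kept in 22 of 23 ranked pairs; one reaction energy alone shifts by 1.3 kcal/mol in the median, at least double the 0.2 kcal/mol of a difference; the accuracy of the harmonic treatment is not what these counts test.

This pair: a change of 1.4 kcal/mol in the difference, outside the 0.6 kcal/mol that covers eight pairs in ten; and the propyl member keeps the lower reaction energy from electronic energy to free energy.

How often such an estimate holds was counted on some computed cases of the class; for further cases it may hold less often.

B3LYP-D3(BJ)/def2-SVP puts the electronic reaction energies too high: on the same geometries ωB97M-V/def2-TZVP gives -17.5 kcal/mol for the propyl member and -14.9 kcal/mol for the dimethoxymethyl member.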